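`N#C[C:3]1=[CH:8]C[CH:4]=[CH:7]1.COC[C:2](C)=[S:5]`

At the saddle point the reacting atoms form a ring of six atoms, C2, S5, C8, C3, C7 and C4, and they come from the two molecules of this reaction: `N#C[C:3]1=[CH:8]C[CH:4]=[CH:7]1.COC[C:2](C)=[S:5]>>COC[C@:2]1(C)[C@@H:4]2C[C@@H:8]([C:3](C#N)=[CH:7]2)[S:5]1`. As drawn, from left to right, this step is a hetero-Diels-Alder reaction of a diene with a thiocarbonyl compound. The diene is a ring of five carbons in which C3-C8 and C4-C7 are the double bonds, C7-C3 is the single bond between them, and a methylene group links C8 to C4. C3 carries the cyano group, while C4, C7 and C8 each carry one hydrogen. The thiocarbonyl compound is a thioketone: C2 is double-bonded to S5 and carries a methyl group and a methoxymethyl group. The transition state is exo, with methoxymethyl as the reference group. Two bonds form: C4-C2 joins the thiocarbonyl carbon to one end of the diene, and C8-S5 joins the sulfur to the other end. C2-S5 drops to a single bond, C4-C7 drops to a single bond, C3-C8 drops to a single bond, and C7-C3 rises to a double bond. The new ring of the product has six members and is bridged by the methylene group, and C2 now bears S5, C4, the methyl group and the methoxymethyl group. The class here is one where two molecules meet at the saddle point; the barriers stand above the separated molecules, and B3LYP-D3(BJ)/def2-SVP, gas phase, supplied energies, geometries and harmonic frequencies. Vibrations keep half a quantum each even at absolute zero: the zero-point energy; its change on the way to the saddle point goes into the barrier. In electronic energy the barrier is 3.7 kcal/mol, with zero-point energy 5.4 kcal/mol: this step's correction comes to +1.7 kcal/mol. With 148 of the class's steps counted the median correction is +1.4 kcal/mol; four in five range from +0.9 kcal/mol to +1.8 kcal/mol; the step told here lies inside that range. Adding 1.4 kcal/mol to the electronic barrier of each of these steps gave the one with zero-point energy to within 0.5 kcal/mol in at least four cases in five: the margin to keep. For this step the sum is 5.1 kcal/mol, the computed barrier 5.4 kcal/mol: a gap of 0.3 kcal/mol, inside the margin.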